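`C[S@:6]([CH2:5][C:7](c1cccc([N+](=O)[O-])c1)=[CH2:1])=[O:9]`

The ring in which the bonds change has five atoms at the saddle point, C1, C7, C5, S6 and O9, and it belongs to the step `C[S@:6]([CH2:5][C:7](c1cccc([N+](=O)[O-])c1)=[CH2:1])=[O:9]>>C[S:6][O:9][CH2:1][C:7](c1cccc([N+](=O)[O-])c1)=[CH2:5]`. In the reactant, S6 carries a methyl group, O9 and the methylene carbon C5. C5 is joined to C7, and C7 bears a benzene ring with a nitro group as well as the terminal carbon C1, through a double bond. In the product, O9 stands between S6 and C1, and C5 is the terminal carbon on C7. The bond C1-O9 forms and C5-S6 breaks. C7-C5 rises to a double bond, while C1-C7 and S6-O9 each drop to a single bond. The step drawn here, read from left to right, is a [2,3]-sigmatropic rearrangement of an allylic sulfoxide or selenoxide (the Mislow-Evans type).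

The saddle point and the minima on both sides were optimised at B3LYP-D3(BJ)/def2-SVP in the gas phase, and every other level is a single point on those geometries. How high is the barrier at the level of the optimisation? What does each of the other levels give, and how far does each stand from that first number? Throughout, unless the sentence names something else, read every energy as electronic energy at B3LYP-D3(BJ)/def2-SVP in the gas phase and every barrier as measured from the reactant at its lowest located minimum.

The optimised structures themselves give a barrier that comes to 12.7 kcal/mol in electronic energy above the reactant at its lowest located minimum at B3LYP-D3(BJ)/def2-SVP in the gas phase. A first single point assigns the step a barrier that comes to 14.6 kcal/mol in electronic energy above the reactant at its lowest located minimum at B3LYP/def2-SVP//B3LYP-D3(BJ)/def2-SVP in the gas phase. A second single point gives a barrier that comes to 19.3 kcal/mol in electronic energy above the reactant at its lowest located minimum at B3LYP-D3(BJ)/def2-TZVP//B3LYP-D3(BJ)/def2-SVP in the gas phase. Third comes a barrier that comes to 24.1 kcal/mol in electronic energy above the reactant at its lowest located minimum at M06-2X/def2-TZVP//B3LYP-D3(BJ)/def2-SVP in the gas phase. The fourth single point brings a barrier that comes to 25.2 kcal/mol in electronic energy above the reactant at its lowest located minimum at ωB97M-V/def2-TZVP//B3LYP-D3(BJ)/def2-SVP in the gas phase.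

Where does the product stand relative to the reactant? For the optimised structures the calculation finds a -10.1 kcal/mol reaction energy in electronic energy between the reactant and the product, each at its lowest located minimum at B3LYP-D3(BJ)/def2-SVP in the gas phase. The first single point gives a -10.1 kcal/mol reaction energy in electronic energy between the reactant and the product, each at its lowest located minimum at B3LYP/def2-SVP//B3LYP-D3(BJ)/def2-SVP in the gas phase. The second gives a 2.7 kcal/mol reaction energy in electronic energy between the reactant and the product, each at its lowest located minimum at B3LYP-D3(BJ)/def2-TZVP//B3LYP-D3(BJ)/def2-SVP in the gas phase. The third gives a -1.6 kcal/mol reaction energy in electronic energy between the reactant and the product, each at its lowest located minimum at M06-2X/def2-TZVP//B3LYP-D3(BJ)/def2-SVP in the gas phase. The fourth gives a 0.9 kcal/mol reaction energy in electronic energy between the reactant and the product, each at its lowest located minimum at ωB97M-V/def2-TZVP//B3LYP-D3(BJ)/def2-SVP in the gas phase.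

What remains is the distance of each barrier from the level of the optimisation, taken in the same sequence. For the first single point, going from B3LYP-D3(BJ)/def2-SVP to B3LYP/def2-SVP//B3LYP-D3(BJ)/def2-SVP, in electronic energy in the gas phase, raises the barrier, counted from the reactant at its lowest located minimum, by 1.9 kcal/mol. For the second, going from B3LYP-D3(BJ)/def2-SVP to B3LYP-D3(BJ)/def2-TZVP//B3LYP-D3(BJ)/def2-SVP, in electronic energy in the gas phase, raises the barrier, counted from the reactant at its lowest located minimum, by 6.6 kcal/mol. For the third, going from B3LYP-D3(BJ)/def2-SVP to M06-2X/def2-TZVP//B3LYP-D3(BJ)/def2-SVP, in electronic energy in the gas phase, raises the barrier, counted from the reactant at its lowest located minimum, by 11.4 kcal/mol. For the fourth, going from B3LYP-D3(BJ)/def2-SVP to ωB97M-V/def2-TZVP//B3LYP-D3(BJ)/def2-SVP, in electronic energy in the gas phase, raises the barrier, counted from the reactant at its lowest located minimum, by 12.5 kcal/mol.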